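In the sulfoxide `C[CH:6](C)[C:9]1([S@:10](C)=[O:3])CCC1`, C9 is a member of a four-membered ring and bears two further groups: the sulfur S10, which holds a methyl group and the oxygen O3, and an isopropyl group. The methine carbon of that isopropyl group is C6, which carries two methyl groups and the one hydrogen H6. The same skeleton with a second ring carbon labelled is `CC(C)[C:9]1([S@@:10](C)=[O:3])CC[CH2:8]1`: C8 is a methylene carbon of the ring, bonded directly to C9, and one of its two hydrogens is H8. The two drawings are mirror images, and either enantiomer can take either of the paths below. Both C6 and C8 stand next to C9, and each carries a hydrogen that O3 can take up.

The methine hydrogen path is `C[CH:6](C)[C:9]1([S@:10](C)=[O:3])CCC1>>C[C:6](C)=[C:9]1CCC1.C[S:10][OH:3]`. In it H6-O3 forms, H6-C6 breaks and C9-S10 breaks, while C6-C9 rises to a double bond and S10-O3 drops to a single bond. Its alkene, `CC(C)=C1CCC1`, has the double bond outside the four-membered ring, and the sulfur fragment is `CSO`. The methylene hydrogen path is `CC(C)[C:9]1([S@@:10](C)=[O:3])CC[CH2:8]1>>CC(C)[C:9]1=[CH:8]CC1.C[S:10][OH:3]`. In it H8-O3 forms, H8-C8 breaks and C9-S10 breaks, while C8-C9 rises to a double bond and S10-O3 drops to a single bond. Its alkene, `CC(C)[C:9]1=[CH:8]CC1`, keeps the isopropyl group and has the double bond inside the four-membered ring. Both paths end in the same sulfur fragment, and the two alkenes are isomers. The fork lies in which neighbour of C9 gives up its hydrogen.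

From the structures, the forecaster reasoned that the tertiary hydrogen on C6 would sit on the weakest carbon-hydrogen bond on offer. It reasoned that the double bond on that side would be tetrasubstituted and tolerated on the four-membered ring, and that free rotation of the isopropyl group would bring H6 to O3 at small cost. The forecaster expected the ring hydrogen H8 to sit on a somewhat stronger bond and the alkene on that side to be only trisubstituted. It thought that a double bond inside the four-membered ring would flatten the ring and force two ring carbons toward angles far from their preferred values. The forecaster assumed that the ring pucker would leave H8 with less freedom to reach O3. The forecaster expected that the methine hydrogen path would have the lower barrier.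

The level is ωB97M-V/def2-TZVP//B3LYP-D3(BJ)/def2-SVP in the gas phase, the energies are given in electronic energy and a barrier is counted from the reactant at its lowest located minimum, unless something else is named. The blind forecast that the methine hydrogen path would have the lower barrier does not hold: the barrier in electronic energy above the reactant at its lowest located minimum at ωB97M-V/def2-TZVP//B3LYP-D3(BJ)/def2-SVP in the gas phase on the methylene hydrogen path, 38.0 kcal/mol, and that on the methine hydrogen path, 37.4 kcal/mol, are about the same. Set side by side, the barrier in electronic energy above the reactant at its lowest located minimum at ωB97M-V/def2-TZVP//B3LYP-D3(BJ)/def2-SVP in the gas phase of the methine hydrogen path and that of the methylene hydrogen path lie 0.6 kcal/mol apart, which counts as about the same. The methine hydrogen path and the methylene hydrogen path lie too close to name a winner.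

For the bonds and atoms at the two transition states, by bond order is meant the Wiberg bond order in the IAO basis, by charge the IAO charge, at B3LYP-D3(BJ)/def2-SVP. The carbon-hydrogen bond that breaks and the oxygen-hydrogen bond that forms are the pair to follow. H6-C6 stands at 49% of its change in bond order at the transition state of the methine hydrogen path, and H6-O3 stands at 46% of its change in bond order. H6-C6 and H6-O3 are about equally far along at the transition state of the methine hydrogen path. The ring hydrogen gives the matching pair: H8-C8 stands at 51% of its change in bond order at the transition state of the methylene hydrogen path, and H8-O3 stands at 49% of its change in bond order. At the transition state of the methylene hydrogen path, H8-C8 and H8-O3 are about equally far along. For the location on each path, the transition state is central in both paths. With regard to the bond to sulfur and the atoms around it, the two paths are about the same in the share of its change in bond order that C9-S10 has made, the charge on C9, the charge on S10 and the charge on O3, all at the transition state.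

The moving hydrogen and the carbon that gives it up remain to be read. The calculation has 0.23 e on H6 at the transition state of the methine hydrogen path and -0.13 e on C6. Computed for the ring hydrogen and its carbon are 0.23 e on H8 at the transition state of the methylene hydrogen path and -0.29 e on C8.

Turning to the products, the reaction energy in electronic energy between the separate, relaxed molecules of the two sides at ωB97M-V/def2-TZVP//B3LYP-D3(BJ)/def2-SVP in the gas phase on the methine hydrogen path, 17.8 kcal/mol, is lower than that on the methylene hydrogen path, 22.2 kcal/mol. One further pair of barriers remains: the barrier in electronic energy above the reactant at its lowest located minimum at B3LYP-D3(BJ)/def2-SVP in the gas phase on the methylene hydrogen path, 25.8 kcal/mol, and that on the methine hydrogen path, 25.0 kcal/mol, are about the same.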